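`O=c1o[cH:3][cH:4][cH:1][cH:7]1.CS[CH:5]=[CH2:6]>>CS[C@H:5]1[C@@H:7]2C(=O)O[C@@H:3]([CH:4]=[CH:1]2)[CH2:6]1`

`O=c1o[cH:3][cH:4][cH:1][cH:7]1.Cc1ccc([CH:5]=[CH2:6])cc1>>Cc1ccc([C@H:5]2[C@@H:7]3C(=O)O[C@@H:3]([CH:4]=[CH:1]3)[CH2:6]2)cc1`

The pair shown is made of two reactions of a single class: from left to right as drawn, a Diels-Alder reaction of a 2-pyrone with an alkene each time.

Both the methylthio member and the 4-methylphenyl member have the same pyrone on the left-hand side, `O=c1o[cH:3][cH:4][cH:1][cH:7]1`. In it C3 carries the ring oxygen, C7 is bonded to the carbonyl carbon, and the two ring double bonds are drawn as C4-C3 and C7-C1. Beside it stands an alkene whose methylene end is C6 and whose other carbon, C5, bears the varied group: `CS[CH:5]=[CH2:6]` in the methylthio member, `Cc1ccc([CH:5]=[CH2:6])cc1` in the 4-methylphenyl member. The right-hand side is a single molecule each time, `CS[C@H:5]1[C@@H:7]2C(=O)O[C@@H:3]([CH:4]=[CH:1]2)[CH2:6]1` for the methylthio member and `Cc1ccc([C@H:5]2[C@@H:7]3C(=O)O[C@@H:3]([CH:4]=[CH:1]3)[CH2:6]2)cc1` for the 4-methylphenyl member. In both reactions C7-C5 forms and C3-C6 forms. No pair of bonded atoms is parted. C5-C6 drops to a single bond, C4-C3 drops to a single bond and C7-C1 drops to a single bond, while C1-C4 rises to a double bond. The product thus contains a new carbocycle of six atoms, bridged by the ester group. The one group that differs is the group on C5: a methylthio group, bonded through sulfur, in one member, and a 4-methylphenyl group, bonded through a ring carbon, in the other. On both sides of each reaction it stands directly on C5, an atom whose bonds change, and on the right-hand side C5 is also bonded to C7 and C6. The methyl group of the 4-methylphenyl group stands on the ring carbon opposite the one bonded to C5.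

Both reaction energies are defined alike: the difference between the separate, relaxed molecules of the two sides, with the left-hand side subtracted; only the kind of energy changes; level and medium stay B3LYP-D3(BJ)/def2-SVP and the gas phase; two reaction energies within 1.0 kcal/mol of each other are too close to call; otherwise the more negative one is named as the lower; the structures of reactants and products were optimised once, at B3LYP-D3(BJ)/def2-SVP, and their harmonic frequencies come from that level too; the conditions behind a free energy are an ideal gas at 1 atm for each molecule, and 298.15 K; both reactions join two molecules into one; the entropy lost with the free motion of two molecules enters only the free energy, with a plus sign. The methylthio member's reaction energy in electronic energy amounts to -26.0 kcal/mol, the 4-methylphenyl member's to -23.3 kcal/mol; the two differ by 2.7 kcal/mol, with the methylthio member the lower. In free energy the methylthio member shows a reaction energy of -7.3 kcal/mol, the 4-methylphenyl member one of -4.6 kcal/mol; the two differ by 2.7 kcal/mol, with the methylthio member the lower. The difference, the 4-methylphenyl member's reaction energy less the methylthio member's, is itself a reaction energy: that of a formal exchange, the 4-methylphenyl member's reaction run forwards and the methylthio member's run backwards. The methylthio member's reaction energy shifts by +18.7 kcal/mol between electronic energy and free energy; the 4-methylphenyl member's shifts by +18.7 kcal/mol: the difference stays at +2.7 kcal/mol, the same to the tenth. Within the class (178 counted pairs from 125 reactions), 0.3 kcal/mol is the median size of a difference's change, 18.7 kcal/mol that of a reaction energy's shift; in eight pairs out of ten the change is 0.7 kcal/mol or less; ranking is possible in electronic energy for 124 pairs: in free energy the ranking comes out the same in 109, opposite in none, too close to call in 15; this pair was itself counted. Given a further pair from this class, estimate the difference in free energy by the one in electronic energy; eight times out of ten the two lie within 0.7 kcal/mol; the lower member stays the lower in 109 of 124 pairs that can be ranked; single reaction energies are shifted at least twice as much, 18.7 kcal/mol against 0.3 kcal/mol in the median; the 0.7 kcal/mol reflects how the differences scatter, not how accurate the harmonic treatment is. In this pair the difference is the same to the tenth at both settings, within the rule's 0.7 kcal/mol; in electronic energy as in free energy, the lower reaction energy belongs to the methylthio member.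

How often such an estimate holds was counted on some computed cases of the class; for further cases it may hold less often.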